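How high is the barrier of this step, and what does its transition state look like?

Let us begin with a forecaster who could see the structures, the bonds that change, the level and the medium, and who could see no number from the calculation. Here is the step as that forecaster saw it: `C[C@H](CC#N)[c:9]1[n:3][s:1][c:5](=O)[o:7]1>>C[C@H](CC#N)[C:9]#[N+:3][S-:1].O=[C:5]=[O:7]`. The step drawn here, read from left to right, is a loss of carbon dioxide from a 1,3,4-oxathiazol-2-one to a nitrile sulfide.

Look at the left side as you would with a pencil in hand. The ring has five atoms: C9, N3, S1, C5 and O7. C5 carries an oxygen outside the ring, and C9 carries a chain with a methyl group and a cyano group. Two ring bonds break, C9-O7 and S1-C5. On the right side, C9 is triply bound to N3, S1 carries the formal negative charge, and C5 has left as carbon dioxide.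

The forecaster reasoned that the electrons would reorganize in a cyclic fashion, with no intermediate needed. It thought the barrier would be set by the bond breaking to be paid for while the bonds of the two products were still incomplete. It also expected the high-energy nitrile sulfide and the lost stabilization of the ring to add to the cost, with some relief from the entropy gain of a dissociating transition state. The forecaster argued that S1-C5 would stretch the most because it looked long and weak in the reactant. It reasoned too that sulfur would readily accept the developing negative charge. The forecaster thought C9-O7 would stretch less because it looked short and polarized toward oxygen. The forecaster concluded that the transition state would stand near the middle of the path, with both bonds stretched and neither broken.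

Now let us follow the calculation, beginning with the shape of the path. The path has a single stage. The saddle point on it has a single imaginary frequency of 420i cm-1.

Take the bond between C9 and O7 at the start of the path, where the optimised structure has a C9-O7 distance of 1.36 Å at the reactant end of the path. At the saddle point, the same pair of atoms stands at a C9-O7 distance of 2.06 Å at the transition state. The forecast of 1.95 Å for C9-O7 is 0.11 Å shorter than the calculated value and counts as a hit.

The other ring bond comes next, and the reactant has an S1-C5 distance of 1.79 Å at the reactant end of the path. The saddle point has an S1-C5 distance of 2.19 Å at the transition state. The forecast of 2.45 Å for S1-C5 is 0.26 Å longer than the calculated value. The guess that S1-C5 would stretch the most does not hold: C9-O7 has stretched more.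

How far has each bond come in electronic terms? The bond orders are of Wiberg's kind, in the IAO basis and the charges are IAO charges, at B3LYP-D3(BJ)/def2-SVP. The saddle point carries a C9-O7 bond order of 0.25 at the transition state and an S1-C5 bond order of 0.53. The two remaining bonds of the step stand at a C9-N3 bond order of 2.31 and a C5-O7 bond order of 1.53. Put as a direct comparison, the bond order of S1-C5 at the transition state, 0.53, is larger than that of C9-O7, 0.25. Measured against the product, C9-O7 has covered 76% of the way to its product bond order at the transition state, and S1-C5 has covered 49% of the way to its product bond order. The two breaking bonds have made 63% of their change in bond order on average. The blind forecast that the transition state would be central does not hold: the saddle point is late.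

What about the order of events? C9-O7 is further along than S1-C5 at the transition state. Along the path S1-C5 lags behind C9-O7. The motion across the saddle point tells the same thing in its own terms: C9-O7 makes up 66% of the stretching of the two breaking bonds in the imaginary mode, and S1-C5 makes up 34% of the stretching of the two breaking bonds in the imaginary mode.

Turn next to the atoms that end up in carbon dioxide. For O7, the calculation has a charge of -0.30 e on O7 at the reactant end of the path and a charge of -0.46 e on O7 at the transition state. For C5, it has a charge of 0.37 e on C5 at the reactant end of the path and a charge of 0.51 e on C5 at the transition state.

Now the energies. The level is ωB97M-V/def2-TZVP//B3LYP-D3(BJ)/def2-SVP in the gas phase and the energies are given in free energy (harmonic, 1 atm), unless something else is named; a barrier is counted from the reactant at its lowest located minimum. Across the whole step, the two sides are separated by a reaction energy of 9.7 kcal/mol in free energy (harmonic, 1 atm) between the separate, relaxed molecules of the two sides at ωB97M-V/def2-TZVP//B3LYP-D3(BJ)/def2-SVP in the gas phase.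

A continuum around the molecule can be tried as well. Going from the gas phase to the SMD (solvation model based on density) continuum model of acetonitrile at B3LYP-D3(BJ)/def2-SVP, in electronic energy, lowers the barrier, counted from the reactant at its lowest located minimum, by 3.2 kcal/mol. Going from the gas phase to the SMD (solvation model based on density) continuum model of toluene at B3LYP-D3(BJ)/def2-SVP, in electronic energy, lowers the barrier, counted from the reactant at its lowest located minimum, by 1.3 kcal/mol.

That leaves the climb itself, which was your first question. On the geometries optimised at B3LYP-D3(BJ)/def2-SVP, the saddle point's and those of the minima on both sides, the barrier in free energy (harmonic, 1 atm) above the reactant at its lowest located minimum in the gas phase comes to 31.5 kcal/mol at B3LYP-D3(BJ)/def2-SVP, 32.2 kcal/mol at B3LYP-D3(BJ)/6-31G(d), 30.9 kcal/mol at B3LYP-D3(BJ)/def2-TZVP, 37.7 kcal/mol at PBE0-D3(BJ)/def2-SVP and 38.3 kcal/mol at ωB97M-V/def2-TZVP. The blind forecast of 31.0 kcal/mol for the barrier in free energy (harmonic, 1 atm) above the reactant at its lowest located minimum at ωB97M-V/def2-TZVP//B3LYP-D3(BJ)/def2-SVP in the gas phase lies 7.3 kcal/mol under the calculated value.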